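Which bonds have to be made and broken in `C[C:7]1(C)[CH:2]=[C:8](C(=O)C(F)(F)F)[CH:3]=[CH:5][S:9]1>>C[C:7](C)=[CH:2]/[C:8](C(=O)C(F)(F)F)=[CH:3]\[CH:5]=[S:9]`? As drawn, from left to right, this step is a six-electron ring opening of a 2H-thiopyran, in which the bond from sulfur to the saturated ring carbon breaks, to an open-chain thiocarbonyl compound with a cis middle double bond. Take the left side. You are looking at a six-membered ring of five carbons and one sulfur, S9, with double bonds between C2 and C8 and between C3 and C5. The right side is one open chain, running from C7 through C2, C8, C3 and C5 to S9, where S9 is bound to C5 alone. What is gone? S9-C7 breaks, and the ring is lost with it. What is new? Each new double bond lies on a pair of atoms already bonded on the left. S9-C5 rises to a double bond, which gives the thiocarbonyl end. C7-C2 rises to a double bond, and C8-C3 rises to a double bond. C2-C8 drops to a single bond, and C3-C5 drops to a single bond. What sits at these atoms? C7 carries two methyl groups and no hydrogen. C8 carries a carbonyl group whose carbon bears the trifluoromethyl group. C2, C3 and C5 each carry one hydrogen.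

All energies are electronic energies in the gas phase; by reaction energy is meant the difference between the reactant and the product, each at its lowest located minimum; both levels are run on one set of geometries, from B3LYP-D3(BJ)/def2-SVP. At B3LYP/def2-SVP this step's reaction energy is 15.3 kcal/mol; at B3LYP-D3(BJ)/def2-SVP it is 17.8 kcal/mol: the reaction energy shifts by +2.5 kcal/mol. In this class, with 290 steps counted, the same change of level shifts the reaction energy by +2.7 kcal/mol in the median, by +1.4 kcal/mol to +4.0 kcal/mol in eight of ten; this step, one of those counted, lies inside that span. For a further step of this class, its reaction energy at B3LYP/def2-SVP plus 2.7 kcal/mol stands for the one at B3LYP-D3(BJ)/def2-SVP, with a margin of 1.3 kcal/mol (how far that span reaches from its median); the margin is on the shift between the two levels alone, not on how accurate either level is. For this step the rule yields 15.3 kcal/mol plus 2.7 kcal/mol, that is 18.0 kcal/mol, against 17.8 kcal/mol at B3LYP-D3(BJ)/def2-SVP; the difference, 0.2 kcal/mol, is inside the margin.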